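Read only what is drawn in `C=[N:1][C:2](=C)[C:5](C)=[O:4]>>C=[N:1][C:5]1(C)[O:4][C:2]1=C`: N1 carries a methylene end and is bonded to C2, C2 carries a second methylene end and is bonded to C5, and C5 bears a methyl group and the carbonyl oxygen O4. Which bonds must change? C5-N1 forms, C2-O4 forms, C2-N1 breaks and C5-O4 drops to a single bond. The drawn product thus holds a three-membered ring of C2, O4 and C5, with the methyl group and N1 both on C5.

From these structures the forecaster reasoned that the three-membered ring with its exocyclic double bond would lie uphill of the open chain. An uphill step should have a transition state resembling the product, so this transition state should come late. The forecaster judged the height of the barrier from the extent of the bonding changes and from a bridged and electron-poor arrangement with N1 between C2 and C5. The nitrogen shift should come first: C2-N1 should lengthen as N1 moves toward C5. Only then would O4 swing in to make C2-O4. The forecaster concluded that the path would run in two stages of nitrogen migration and then ring closure.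

Each of these claims now goes to the calculation for testing. For the energies, barriers are counted from the minimum at the reactant end of the path; unless something else is named they are given in electronic energy, in the gas phase, at B3LYP-D3(BJ)/def2-SVP. For the bonds, charges are IAO charges and bond orders are Wiberg bond orders in the IAO basis.

On the climb, where do C5-N1, C2-O4 and C2-N1 stand? At 26% of the stretch of the path in which the bonds change the electronic energy at B3LYP-D3(BJ)/def2-SVP in the gas phase is 75.6 kcal/mol above the minimum at the reactant end of the path, with C5-N1 at 1.69 Å (bond order 0.48), C2-O4 at 2.37 Å (0.10), C2-N1 at 1.54 Å (0.86).

Where does the transition state lie? The transition state comes at 50% of the stretch of the path in which the bonds change. And how far have the bonds come there? The blind forecast that the transition state would be late does not hold: judged by how far the bond changes have come at the transition state, 54% on average (under 40% early, over 60% late), the transition state is central; the per cent of the stretch says where it lies on the way, which is another measure.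

How high is that saddle point? The calculation gives a 93.1 kcal/mol barrier in electronic energy above the minimum at the reactant end of the path at ωB97M-V/def2-TZVP//B3LYP-D3(BJ)/def2-SVP in the gas phase. Beside it stands a 94.2 kcal/mol barrier in electronic energy above the minimum at the reactant end of the path at B3LYP-D3(BJ)/def2-SVP in the gas phase. The blind forecast of 55.0 kcal/mol for the barrier in electronic energy above the minimum at the reactant end of the path at B3LYP-D3(BJ)/def2-SVP in the gas phase came out 39.2 kcal/mol too low.

Does the bond change come in stages? The blind forecast that the path would run in two stages does not hold: along the path the bonds change in one stage.

Which of C2-N1 and C2-O4 moves first? The forecast that C2-N1 would change before C2-O4 along the path holds: along the path C2-O4 lags behind C2-N1. And what of C5-N1 against C2-O4? Along the path C5-N1 changes before C2-O4.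

What remains of C2-N1 on the far side of the saddle point, and how does C2-O4 stand there? At 99% of the stretch of the path in which the bonds change the electronic energy at B3LYP-D3(BJ)/def2-SVP in the gas phase is 39.7 kcal/mol above the minimum at the reactant end of the path, with C5-N1 at 1.43 Å (bond order 1.01), C2-O4 at 1.52 Å (0.93), C2-N1 at 2.33 Å (0.01). At 99% of that stretch the path is not yet at its end: the energy there lies 12.2 kcal/mol above the minimum at the product end of the path. The step carries a 27.5 kcal/mol reaction energy in electronic energy between the minima at the two ends of the path at B3LYP-D3(BJ)/def2-SVP in the gas phase.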